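Which bonds have to be made, and which broken, in this reaction: `C/[N:2]=[N+:3](\C)[N-:9]c1ccccc1Cl.C[C:4]#[CH:5]>>C[N:2]1[N:3](C)[N:9](c2ccccc2Cl)[C:4](C)=[CH:5]1`? Two new bonds have to be made, N2-C5 and N9-C4, and you will find no bond drawn as breaking outright. The step drawn here, read from left to right, is a 1,3-dipolar cycloaddition of an azimine to an alkyne.

Start with the molecule on the left, `C/[N:2]=[N+:3](\C)[N-:9]c1ccccc1Cl`. You have a chain of three nitrogens: N2, N3 and N9. N2 carries a methyl group and is joined to N3 by a double bond. N3 carries a second methyl group and the formal positive charge. N9 carries the formal negative charge and a phenyl ring with a chlorine ortho to the carbon attached to N9. The partner, `[CH:5]#[C:4]C`, is propyne: a triple bond joins C4, which carries a methyl group, to C5, which carries a hydrogen.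

What meets what? The ends of the nitrogen chain meet the two alkyne carbons: N2 bonds to the hydrogen-bearing C5, and N9 bonds to the methyl-bearing C4. At the saddle point the reacting atoms form a ring of five atoms.

And the bonds already present? N2-N3 drops to a single bond. C5-C4 drops to a double bond. N3-N9 is drawn single on both sides.

What is new in the product, `C[C:4]1=[CH:5][N:2](C)[N:3](C)[N:9]1c1ccccc1Cl`? A five-membered ring of N2, N3, N9, C4 and C5, closed by the new bonds N2-C5 and N9-C4. Each ring nitrogen now bears three single bonds and no formal charge, and the one double bond of the ring lies between C4 and C5.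

Electronic energies in the gas phase, barriers from the separated molecules; both levels on geometries from B3LYP-D3(BJ)/def2-SVP. From B3LYP-D3(BJ)/def2-SVP to B3LYP-D3(BJ)/def2-TZVP this step's barrier goes from 12.2 kcal/mol to 16.8 kcal/mol: by +4.6 kcal/mol. The class's own record, 255 steps computed alike: a median move of +5.2 kcal/mol, eight of ten from +3.7 kcal/mol to +6.3 kcal/mol: this step lies inside that span. In eight of ten or more of these steps the class's median, added to the barrier at B3LYP-D3(BJ)/def2-SVP, gave the barrier at B3LYP-D3(BJ)/def2-TZVP to within 1.5 kcal/mol: on a next step of the class computed alike allow for that much. This step's own sum, 17.4 kcal/mol, misses its barrier at B3LYP-D3(BJ)/def2-TZVP by 0.6 kcal/mol: within the allowance.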